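`COC[C-:5]([N+:6](C)=[CH2:7])[CH:1]=[C:10](C)[CH3:9]`

The bonds at stake are H9-C7, to be made, and H9-C9, to be broken, in the step drawn as `COC[C-:5]([N+:6](C)=[CH2:7])[CH:1]=[C:10](C)[CH3:9]>>COC/[C:5]([N:6](C)[CH3:7])=[CH:1]/[C:10](C)=[CH2:9]`. The step drawn here, read from left to right, is a [1,6] shift of hydrogen from a methyl group, cis to the dipole on the far carbon of the vinyl group, to the methylene end of a vinyl azomethine ylide, giving an N-methyl-1-aminodiene. The reactant carries a formal plus charge on N6 and a formal minus charge on C5. N6 bears a methyl group and is double-bonded to C7, a methylene carbon with two hydrogens. C5 is bonded to N6, to a methoxymethyl group and to C1, a carbon with one hydrogen that is double-bonded to C10. C10 carries two methyl groups, and one of these is C9, the carbon that holds H9. H9 passes from C9 to C7. In the product, C7 is a methyl group with three hydrogens, and C9 is a methylene end with two. N6-C7 drops to a single bond, which makes N6 a neutral amine nitrogen bonded to C5 and to two methyl groups. C1-C5 rises to a double bond, C10-C1 drops to a single bond, and C9-C10 rises to a double bond. The product is a diene with no formal charges, with the nitrogen on C5 and a methyl group on C10. Across C1-C5 it is drawn with the methoxymethyl group trans to C10. By reaction energy is meant the difference between the reactant and the product, each at its lowest located minimum; all energies are electronic energies in the gas phase; both levels are run on one set of geometries, from B3LYP-D3(BJ)/def2-SVP. This step's reaction energy is -20.9 kcal/mol at M06-2X/def2-TZVP and -22.5 kcal/mol at ωB97M-V/def2-TZVP; that is a shift of -1.6 kcal/mol. Among the 127 steps counted for this class, the same change of level shifts the reaction energy by -1.7 kcal/mol in the median, by -2.6 kcal/mol to -1.0 kcal/mol in eight of ten; this step, one of those counted, lies inside that span. On a further step of the class, the reaction energy at ωB97M-V/def2-TZVP is estimated as the one at M06-2X/def2-TZVP less 1.7 kcal/mol, usually to within 0.9 kcal/mol (how far that span reaches from its median); what the margin covers is the shift's spread among the counted steps, not the error of either level; in this class the margin exceeds half of the median shift (0.9 kcal/mol against 1.7 kcal/mol): eight of ten counted steps shift the same way, by anything from -2.6 kcal/mol to -1.0 kcal/mol, so the rule gives the direction rather than the size. This step by the rule: -20.9 kcal/mol less 1.7 kcal/mol comes to -22.6 kcal/mol; the calculation at ωB97M-V/def2-TZVP has -22.5 kcal/mol; the two values lie 0.1 kcal/mol apart, inside the margin; the rule aside, 1.6 kcal/mol separates the value at M06-2X/def2-TZVP from the value at ωB97M-V/def2-TZVP.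

How often such an estimate holds was counted on some computed cases of the class; for further cases it may hold less often.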